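`Br[C:6]#[N+:1][O-:7].CCS(=O)(=O)[C:8]#[N:9]`

Notes on this one, structures before anything else. Bromine sits on C6 and an ethylsulfonyl group sits on C8, as drawn in `Br[C:6]#[N+:1][O-:7].CCS(=O)(=O)[C:8]#[N:9]>>CCS(=O)(=O)[c:8]1[o:7][n:1][c:6](Br)[n:9]1`. The step drawn here, read from left to right, is a 1,3-dipolar cycloaddition of a nitrile oxide to a nitrile.

Left side, two molecules. One is the nitrile oxide: C6 carries the bromine and a triple bond to N1, N1 carries the formal plus charge and a single bond to O7, and O7 is a terminal oxygen with the formal minus charge. Its reacting ends are C6 and O7, with N1 in the middle. The other molecule is the nitrile: a sulfur bearing two oxygens and an ethyl group has its remaining bond to C8, C8 is triple-bonded to N9, and N9 is terminal and uncharged. So the sulfur is bonded directly to a reacting atom, and the bromine is too. The reacting atoms carry no hydrogen.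

Two bonds form. C6-N9 joins the bromine-bearing carbon to the nitrile nitrogen, and O7-C8 joins the oxide oxygen to the sulfonyl-bearing carbon. At the saddle point, C6, N1, O7, C8 and N9 form a ring of five atoms. C6-N1 and N9-C8 are both drawn triple on the left, and neither stays triple on the right. N1-O7 is drawn single on both sides.

The product is a neutral five-membered ring with no formal charges. N9 now stands between the two carbons, O7 links N1 to C8, C6 still bears the bromine and C8 the ethylsulfonyl group.

Counted from the separated molecules; in this class two molecules meet at the saddle point; all at B3LYP-D3(BJ)/def2-SVP in the gas phase, the geometries and harmonic frequencies too. Zero-point energy is what a molecule's vibrations keep at absolute zero; a barrier takes in its change from starting point to saddle point. A correction of +0.8 kcal/mol leads from 4.2 kcal/mol in electronic energy to 5.0 kcal/mol with zero-point energy. Four in five of 56 counted reactions of the class show a correction from +0.4 kcal/mol to +1.2 kcal/mol, median +0.7 kcal/mol. What to try on a further reaction of the class: add 0.7 kcal/mol, allow a margin of 0.5 kcal/mol; at least four cases in five stayed inside that. For this reaction the sum is 4.9 kcal/mol, the computed barrier 5.0 kcal/mol: a gap of 0.1 kcal/mol, inside the margin.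

How often such an estimate holds was counted on some computed cases of the class; for further cases it may hold less often.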